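`C=N/[C:1](=[CH:3]/N=[C:9]=[CH2:8])[CH3:4]`

Start with the ring of atoms in which the bonds change: at the saddle point the reacting atoms close a ring of six, namely H4, C4, C1, C3, C9 and C8. You can trace it in the labelled reaction, `C=N/[C:1](=[CH:3]/N=[C:9]=[CH2:8])[CH3:4]>>C=N[C:1]([CH:3]1N=[C:9]1[CH3:8])=[CH2:4]`.

What does the reactant `[CH2:8]=[C:9]=N/[CH:3]=[C:1](\[CH3:4])N=C` offer? C4 is a methyl carbon on C1, and C1 is double-bonded to C3. C3 carries a nitrogen, that nitrogen is double-bonded to C9, and C9 is double-bonded to the methylene end C8.

What has to happen to reach `C=N[C:1](=[CH2:4])[CH:3]1N=[C:9]1[CH3:8]`? The bond C4-H4 breaks. The bond C8-H4 forms, so the methylene end turns into a methyl group. The bond C3-C9 forms, and you get a ring of three atoms, made of two carbons and the nitrogen between them. C1-C4 rises to a double bond. C3-C1 drops to a single bond. C8-C9 drops to a single bond. All of this happens in the same step.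

How high is the saddle point above the reactant, and how does that number differ from one level to another? Before any energy you need the convention: the level is B3LYP-D3(BJ)/def2-SVP in the gas phase and the energies are given in electronic energy, unless something else is named; a barrier is counted from the minimum at the reactant end of the path.

The geometries were optimised at B3LYP-D3(BJ)/def2-SVP; every other level is a single point on those geometries. For the step as optimised, the calculation finds a 59.8 kcal/mol barrier in electronic energy above the minimum at the reactant end of the path at B3LYP-D3(BJ)/def2-SVP in the gas phase. The product side comes with a reaction energy of 13.4 kcal/mol in electronic energy between the minima at the two ends of the path at B3LYP-D3(BJ)/def2-SVP in the gas phase.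

Now take the second level. Here you read a 59.2 kcal/mol barrier in electronic energy above the minimum at the reactant end of the path at M06-2X/def2-TZVP//B3LYP-D3(BJ)/def2-SVP in the gas phase. What is the shift? In the calculation, going from B3LYP-D3(BJ)/def2-SVP to M06-2X/def2-TZVP//B3LYP-D3(BJ)/def2-SVP, in electronic energy in the gas phase, moves the barrier, counted from the minimum at the reactant end of the path, by 0.6 kcal/mol, which counts as about the same. For the two ends of the path this level yields a reaction energy of 8.3 kcal/mol in electronic energy between the minima at the two ends of the path at M06-2X/def2-TZVP//B3LYP-D3(BJ)/def2-SVP in the gas phase.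

Then the third level. Its single points lead to a 59.3 kcal/mol barrier in electronic energy above the minimum at the reactant end of the path at ωB97M-V/def2-TZVP//B3LYP-D3(BJ)/def2-SVP in the gas phase, and for the products to a reaction energy of 7.9 kcal/mol in electronic energy between the minima at the two ends of the path at ωB97M-V/def2-TZVP//B3LYP-D3(BJ)/def2-SVP in the gas phase. And the shift against the geometry's own level? Going from B3LYP-D3(BJ)/def2-SVP to ωB97M-V/def2-TZVP//B3LYP-D3(BJ)/def2-SVP, in electronic energy in the gas phase, moves the barrier, counted from the minimum at the reactant end of the path, by 0.4 kcal/mol, which counts as about the same.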